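`O(C)c1c(cc(/C=C/C(=O)N(C(=O)[C:6](C)=[CH2:5])Cc2c(C)cccc2)cc1OC)OC.C1CCC[CH:4]C1`

Two bonds concern us today, C5-C4 and C5-C6, and you find both in this drawing: `O(C)c1c(cc(/C=C/C(=O)N(C(=O)[C:6](C)=[CH2:5])Cc2c(C)cccc2)cc1OC)OC.C1CCC[CH:4]C1>>[CH:4]1(CCCCC1)[CH2:5][C:6](C(=O)N(C(/C=C/c1cc(OC)c(c(c1)OC)OC)=O)Cc1c(cccc1)C)C`. What has to happen to them? C5-C4 forms, a new bond between the radical carbon C4 and the methylene carbon C5. C5-C6 falls to a single bond. No bond breaks. The step is an attack of a carbon radical at the methylene end of an alkene that bears a carbonyl group.

What sits on the reacting atoms? C4 is a ring carbon of the cyclohexyl radical, and it carries one hydrogen and the unpaired electron. That ring has six members. C5 carries two hydrogens. C6 carries a methyl group and a carbonyl group. That carbonyl group stands on a nitrogen that also holds a benzyl group with a ring methyl and a second carbonyl group, and beyond the second carbonyl comes another alkene with a trimethoxyphenyl ring. In the product the unpaired electron is drawn on C6.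

So what do you want to know? How far apart are C5 and C4 in the transition structure, and how much has C5-C6 stretched there? The optimised structure has C5-C4 of length 2.38 Å in the transition state and C5-C6 at 1.35 Å at the saddle point. For scale, take C5-C6 at 1.33 Å at the reactant end. Then take C5-C4 at 1.54 Å at the path's end and C5-C6 at 1.49 Å in the path's last minimum.

What is the barrier, and where does the step come out? For what comes now, the scale is gas-phase free energy (1 atm, 298 K, low modes treated after Grimme), from the complex of the two partners. The neural network potential OrbMol v2 yielded both geometries and energies. In the calculation, this addition faces a barrier that comes to 7.0 kcal/mol. For the step as a whole, the computed result is a reaction energy that comes to -26.5 kcal/mol between the minima at either end. One arrangement and conformer of the partners was followed, and a lower one is not ruled out. The potential stands in for ωB97M-V in def2-TZVPD.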